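In `CN(C)C(=O)[CH:6]=[N+:8]=[N-:3]` the carbon C6 carries one hydrogen and the carbonyl carbon of a dimethylamide group, and it is joined to N8, which bears the formal positive charge. N3, at the end of the chain, bears the formal negative charge. In `N#C[C:2]#[C:1]C#N` the two carbons of the triple bond, C2 and C1, each carry a cyano group, and the molecule reads the same from either end.

What must change to reach `CN(C)C(=O)[C@H:6]1[N:8]=[N:3][C:1](C#N)=[C:2]1C#N`? C6-C2 forms and N3-C1 forms. As drawn, C6-N8 drops to a single bond, and the triple bond between the two alkyne carbons becomes a double bond. The product holds a ring of five atoms in which C6 still carries its hydrogen and the amide group, while C1 and C2 keep their cyano groups.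

What shape does the saddle point have? In the optimised structure the reacting atoms form a ring of five atoms, with the amide carbonyl group s-cis to the reacting C6-N8 double bond. The saddle point and the minima on both sides were optimised at B3LYP-D3(BJ)/def2-SVP, and each other level enters as a single point on these geometries.

How high is the barrier where the geometries were found? A word on conventions comes in here: what follows is electronic energy at B3LYP-D3(BJ)/def2-SVP in the gas phase wherever nothing else is named, with each barrier counted from the separated molecules. The climb to the saddle point comes out as a barrier of 7.8 kcal/mol in electronic energy above the separated molecules at B3LYP-D3(BJ)/def2-SVP in the gas phase. For the step as a whole the calculation finds a -44.5 kcal/mol reaction energy in electronic energy between the separate, relaxed molecules of the two sides at B3LYP-D3(BJ)/def2-SVP in the gas phase.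

What remains when the same basis set is kept and the name of the level is shortened by its correction term? The single points yield a barrier of 16.3 kcal/mol in electronic energy above the separated molecules at B3LYP/def2-SVP//B3LYP-D3(BJ)/def2-SVP in the gas phase. Set against the geometry's own level, in electronic energy in the gas phase, the change from B3LYP-D3(BJ)/def2-SVP to B3LYP/def2-SVP//B3LYP-D3(BJ)/def2-SVP raises the barrier, counted from the separated molecules, by 8.4 kcal/mol. The ring closure here has a -37.1 kcal/mol reaction energy in electronic energy between the separate, relaxed molecules of the two sides at B3LYP/def2-SVP//B3LYP-D3(BJ)/def2-SVP in the gas phase.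

What does the next level by name say of the same saddle point? The energies evaluated there amount to a barrier of 10.7 kcal/mol in electronic energy above the separated molecules at M06-2X/6-311+G(d,p)//B3LYP-D3(BJ)/def2-SVP in the gas phase, along with a -46.3 kcal/mol reaction energy in electronic energy between the separate, relaxed molecules of the two sides at M06-2X/6-311+G(d,p)//B3LYP-D3(BJ)/def2-SVP in the gas phase. As for the difference, in electronic energy in the gas phase, the change from B3LYP-D3(BJ)/def2-SVP to M06-2X/6-311+G(d,p)//B3LYP-D3(BJ)/def2-SVP raises the barrier, counted from the separated molecules, by 2.9 kcal/mol.

And with the other basis set under that name? Computed on the same geometries is a barrier of 12.4 kcal/mol in electronic energy above the separated molecules at M06-2X/def2-TZVP//B3LYP-D3(BJ)/def2-SVP in the gas phase. Here in electronic energy in the gas phase, the change from B3LYP-D3(BJ)/def2-SVP to M06-2X/def2-TZVP//B3LYP-D3(BJ)/def2-SVP raises the barrier, counted from the separated molecules, by 4.6 kcal/mol. The two sides of the step are separated by a -43.9 kcal/mol reaction energy in electronic energy between the separate, relaxed molecules of the two sides at M06-2X/def2-TZVP//B3LYP-D3(BJ)/def2-SVP in the gas phase.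

One level is still open. For it the saddle point stands at a barrier of 10.7 kcal/mol in electronic energy above the separated molecules at ωB97M-V/def2-TZVP//B3LYP-D3(BJ)/def2-SVP in the gas phase, and the product side gives a -50.1 kcal/mol reaction energy in electronic energy between the separate, relaxed molecules of the two sides at ωB97M-V/def2-TZVP//B3LYP-D3(BJ)/def2-SVP in the gas phase. Against the starting level, in electronic energy in the gas phase, the change from B3LYP-D3(BJ)/def2-SVP to ωB97M-V/def2-TZVP//B3LYP-D3(BJ)/def2-SVP raises the barrier, counted from the separated molecules, by 2.9 kcal/mol.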